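The groups on the reacting atoms can be read off `C[N-:9][N+:7]#[C:4]C(F)(F)F.CCCC[C:1]#[CH:3]>>CCCC[c:1]1[c:4](C(F)(F)F)[n:7][n:9](C)[cH:3]1`. N9 carries a methyl group and a formal negative charge, N7 carries a formal positive charge, and C4 carries a trifluoromethyl group. On the other partner, C1 bears a butyl chain and C3 bears a hydrogen.

As drawn, from left to right, this step is a 1,3-dipolar cycloaddition of a nitrile imine to an alkyne.

Which bonds must change? Two bonds form, C4-C1 and N9-C3. The product is a ring of five atoms.

What might one foresee from these structures? The forecaster reasoned that the step would trade two pi bonds for two sigma bonds and an aromatic sextet. It expected a strongly negative reaction energy. The forecaster reasoned that the trifluoromethyl group on C4 would lower the empty orbital of the dipole. It reasoned that the methyl group on N9 would raise the occupied orbital. It expected the alkyne to be neither activated nor deactivated by its alkyl group. It concluded that an unstable dipole should react readily.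

How high is the climb? Unless something else is named, barriers are counted from the separated molecules and given in electronic energy, in the gas phase, at ωB97M-V/def2-TZVP//B3LYP-D3(BJ)/def2-SVP. The calculation gives a barrier of 8.9 kcal/mol at ωB97M-V/def2-TZVP//B3LYP-D3(BJ)/def2-SVP in the gas phase, in electronic energy, above the separated molecules. The blind forecast of 12.0 kcal/mol for the barrier in electronic energy above the separated molecules at ωB97M-V/def2-TZVP//B3LYP-D3(BJ)/def2-SVP in the gas phase proved 3.1 kcal/mol too high.

What does the kind of energy do to that figure? The zero-point correction comes in with a barrier of 9.5 kcal/mol at ωB97M-V/def2-TZVP//B3LYP-D3(BJ)/def2-SVP in the gas phase, in electronic energy with zero-point energy, above the separated molecules. Enthalpy comes next, with a barrier of 9.3 kcal/mol at ωB97M-V/def2-TZVP//B3LYP-D3(BJ)/def2-SVP in the gas phase, in enthalpy, above the separated molecules. The move to free energy opens with a barrier of 22.7 kcal/mol at ωB97M-V/def2-TZVP//B3LYP-D3(BJ)/def2-SVP in the gas phase, in free energy (harmonic, 1 atm), above the separated molecules. On the geometry's own level, going from electronic energy to free energy (harmonic, 1 atm) at B3LYP-D3(BJ)/def2-SVP in the gas phase raises the barrier, counted from the separated molecules, by 13.8 kcal/mol.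

The treatment of low modes after Grimme gives each vibration an entropy between that of a harmonic oscillator and that of a free rotor, the softer the vibration, the closer to the rotor, while zero-point energy and enthalpy stay harmonic. This treatment yields a barrier of 23.4 kcal/mol at ωB97M-V/def2-TZVP//B3LYP-D3(BJ)/def2-SVP in the gas phase, in free energy (low modes after Grimme, 1 atm), above the separated molecules. The standard state is the remaining choice, and the harmonic treatment then stands at a barrier of 20.9 kcal/mol at ωB97M-V/def2-TZVP//B3LYP-D3(BJ)/def2-SVP in the gas phase, in free energy (harmonic, 1 M), above the separated molecules. The low-mode treatment stands at a barrier of 21.5 kcal/mol at ωB97M-V/def2-TZVP//B3LYP-D3(BJ)/def2-SVP in the gas phase, in free energy (low modes after Grimme, 1 M), above the separated molecules.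

What do other levels give? Level after level on the same structures (the saddle point and the minima on both sides, from B3LYP-D3(BJ)/def2-SVP), the barrier in electronic energy above the separated molecules in the gas phase reads 4.2 kcal/mol at B3LYP-D3(BJ)/def2-SVP, 7.7 kcal/mol at B3LYP-D3(BJ)/def2-TZVP, 7.1 kcal/mol at ωB97X-D/def2-SVP and 8.9 kcal/mol at ωB97M-V/def2-TZVP. Going from B3LYP-D3(BJ)/def2-SVP to B3LYP-D3(BJ)/def2-TZVP//B3LYP-D3(BJ)/def2-SVP, in electronic energy in the gas phase, raises the barrier, counted from the separated molecules, by 3.5 kcal/mol. Going from B3LYP-D3(BJ)/def2-SVP to ωB97X-D/def2-SVP//B3LYP-D3(BJ)/def2-SVP, in electronic energy in the gas phase, raises the barrier, counted from the separated molecules, by 2.9 kcal/mol.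

And a surrounding solvent? Two continuum models answer for each of two solvents. Going from the gas phase to a conductor-like polarizable continuum model of acetonitrile at B3LYP-D3(BJ)/def2-SVP, in electronic energy, raises the barrier, counted from the separated molecules, by 2.3 kcal/mol. Going from the gas phase to the SMD (solvation model based on density) continuum model of acetonitrile at B3LYP-D3(BJ)/def2-SVP, in electronic energy, raises the barrier, counted from the separated molecules, by 2.1 kcal/mol. Going from the gas phase to a conductor-like polarizable continuum model of toluene at B3LYP-D3(BJ)/def2-SVP, in electronic energy, raises the barrier, counted from the separated molecules, by 1.3 kcal/mol. Going from the gas phase to the SMD (solvation model based on density) continuum model of toluene at B3LYP-D3(BJ)/def2-SVP, in electronic energy, raises the barrier, counted from the separated molecules, by 1.3 kcal/mol.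

Where does the step lead? The path ends with a reaction energy of -112.6 kcal/mol at ωB97M-V/def2-TZVP//B3LYP-D3(BJ)/def2-SVP in the gas phase, in electronic energy, between the minima at the two ends of the path. The same path shows a reaction energy of -109.5 kcal/mol at B3LYP-D3(BJ)/def2-SVP in the gas phase, in electronic energy, between the minima at the two ends of the path. The separated species show a reaction energy of -116.9 kcal/mol at ωB97M-V/def2-TZVP//B3LYP-D3(BJ)/def2-SVP in the gas phase, in electronic energy, between the separate, relaxed molecules of the two sides. The blind forecast of -66.0 kcal/mol for the reaction energy in electronic energy between the separate, relaxed molecules of the two sides at ωB97M-V/def2-TZVP//B3LYP-D3(BJ)/def2-SVP in the gas phase proved 50.9 kcal/mol too high.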